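`O=C1CC[N+:7](=[CH2:5])[N-:4]1.CC(=O)N(C)[CH:3]=[CH2:2]`

Both reactions keep the same partner, and I write it with its labels: `O=C1CC[N+:7](=[CH2:5])[N-:4]1`. It is a five-membered ring. N7 carries the formal positive charge and a double bond to the methylene carbon C5. N4 carries the formal negative charge and sits in the ring between N7 and the carbonyl carbon. The other partner is an alkene in both reactions, with a methylene end C2 and a substituted carbon C3. One form is `CC(=O)N(C)[CH:3]=[CH2:2]`, the other `CCC[CH:3]=[CH2:2]`. I draw the whole step for the acetyl(methyl)amino member: `O=C1CC[N+:7](=[CH2:5])[N-:4]1.CC(=O)N(C)[CH:3]=[CH2:2]>>CC(=O)N(C)[C@@H:3]1[CH2:5][N:7]2CCC(=O)[N:4]2[CH2:2]1`. Two bonds form in this step, C5-C3 and N4-C2. C5-N7 drops to a single bond, and C3-C2 drops to a single bond.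

One thing is changed: the group on C3. It is acetyl(methyl)amino in one member and propyl in the other. Nitrogen is joined to C3 in one, carbon in the other. C3 gains a bond in the step, so the group sits directly on a reacting atom.

What does this swap do to the barrier? How does each new bond respond at the transition state? What charge does C3 carry? Where does each step end?

I start with the barrier, and I fix my convention now: unless the sentence names something else, read every energy as electronic energy at ωB97M-V/def2-TZVP on geometries from B3LYP-D3(BJ)/def2-SVP in the gas phase and every barrier as measured from the separated molecules. The members are compared by their endo transition states, and the exo ones are left out. In the calculation, from the propyl member to the acetyl(methyl)amino member the barrier in electronic energy above the separated molecules at ωB97M-V/def2-TZVP//B3LYP-D3(BJ)/def2-SVP in the gas phase goes up by 1.9 kcal/mol, from 11.9 kcal/mol to 13.8 kcal/mol.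

Now I look at the two transition states, one member beside the other. One more convention comes here: by bond order is meant the Wiberg bond order in the IAO basis, by charge the IAO charge, at B3LYP-D3(BJ)/def2-SVP. The group stands on C3. The bond to ask about now is C5-C3. C5-C3 at the transition state of the propyl member, 2.15 Å, is longer than that bond at the transition state of the acetyl(methyl)amino member, 2.11 Å. Then I go to the methylene end of the alkene. How long is N4-C2? N4-C2 at the transition state of the acetyl(methyl)amino member, 2.14 Å, is shorter than that bond at the transition state of the propyl member, 2.25 Å.

Back to C3, the atom that carries the group. What charge sits on it? The charge on C3 at the transition state of the propyl member, -0.16 e, is more negative than that at the transition state of the acetyl(methyl)amino member, -0.09 e. The other reacting atoms come next: C5, N4 and C2. The two members are about the same in the charge on C5, the charge on N4 and the charge on C2, all at the transition state.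

Where on the path does each transition state stand? The transition state of the propyl member is early. And for the other member, the transition state of the acetyl(methyl)amino member is central.

Where does each step end? The reaction energy in electronic energy between the separate, relaxed molecules of the two sides at ωB97M-V/def2-TZVP//B3LYP-D3(BJ)/def2-SVP in the gas phase for the propyl member, -45.2 kcal/mol, is lower than that for the acetyl(methyl)amino member, -38.8 kcal/mol.

I take one more pair of barriers. The barrier in electronic energy above the separated molecules at B3LYP-D3(BJ)/def2-SVP in the gas phase for the acetyl(methyl)amino member, 9.9 kcal/mol, is higher than that for the propyl member, 7.2 kcal/mol.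

Does the N4-C2 distance at the transition state go along with the barrier here?

In this pair the lower barrier in electronic energy above the separated molecules at ωB97M-V/def2-TZVP//B3LYP-D3(BJ)/def2-SVP in the gas phase goes with the longer N4-C2 distance at the transition state.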